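`O=C(C(F)(F)F)/[CH:3]=[S+:8]/[O-:2].C[C:7](C)=[CH:6]CC#N`

Five atoms make up the ring in which the bonds change at the saddle point: C3, S8 and O2 of one molecule, C6 and C7 of the other, in the reaction `O=C(C(F)(F)F)/[CH:3]=[S+:8]/[O-:2].C[C:7](C)=[CH:6]CC#N>>C[C:7]1(C)[O:2][S:8][C@@H:3](C(=O)C(F)(F)F)[C@H:6]1CC#N`. The step drawn here, read from left to right, is a 1,3-dipolar cycloaddition of a sulfine (a thiocarbonyl oxide) to an alkene. This sulfine has two forms, and this step starts from the one with the larger group on carbon across from the oxygen; its barrier and reaction energy count from that form alone. In the sulfine, C3 carries a hydrogen and a carbonyl group that bears the trifluoromethyl group; C3 is doubly bonded to S8, which has a formal positive charge, and S8 is singly bonded to O2, which has a formal negative charge. In the alkene, C7 carries two methyl groups, and C6 carries a hydrogen and a cyanomethyl group. The cyano group and the carbonyl group are drawn alike on both sides. Reading across the arrow, C3-C6 forms and O2-C7 forms, so two new bonds link the molecules. C3-S8 drops to a single bond; C6-C7 drops to a single bond. The product as drawn has no formal charges and holds a five-membered ring of C7, O2, S8, C3 and C6, with stereocentres at C3 and C6. The transition state is endo, with the cyanomethyl group as reference group, and in it the carbonyl group is s-cis to the reacting C3-S8 double bond. The saddle point and the minima on both sides were optimised at B3LYP-D3(BJ)/def2-SVP in the gas phase. Two other levels, M06-2X/6-311+G(d,p) and ωB97X-D/def2-SVP, are single points on those structures. How high is the barrier of this step at each level, and what is its reaction energy? What follows is electronic energy at B3LYP-D3(BJ)/def2-SVP in the gas phase, with each barrier counted from the separated molecules, wherever nothing else is named. The calculation gives a barrier of 2.8 kcal/mol at B3LYP-D3(BJ)/def2-SVP in the gas phase, in electronic energy, above the separated molecules. For the step as a whole there is a -46.7 kcal/mol reaction energy at B3LYP-D3(BJ)/def2-SVP in the gas phase, in electronic energy, between the separate, relaxed molecules of the two sides. The next level in the sequence yields a barrier of 8.2 kcal/mol at M06-2X/6-311+G(d,p)//B3LYP-D3(BJ)/def2-SVP in the gas phase, in electronic energy, above the separated molecules. Beside that barrier stands a -52.2 kcal/mol reaction energy at M06-2X/6-311+G(d,p)//B3LYP-D3(BJ)/def2-SVP in the gas phase, in electronic energy, between the separate, relaxed molecules of the two sides. In electronic energy in the gas phase, the change from B3LYP-D3(BJ)/def2-SVP to M06-2X/6-311+G(d,p)//B3LYP-D3(BJ)/def2-SVP raises the barrier, counted from the separated molecules, by 5.4 kcal/mol. The remaining level yields a barrier of 9.1 kcal/mol at ωB97X-D/def2-SVP//B3LYP-D3(BJ)/def2-SVP in the gas phase, in electronic energy, above the separated molecules. The step as a whole comes out with a -52.1 kcal/mol reaction energy at ωB97X-D/def2-SVP//B3LYP-D3(BJ)/def2-SVP in the gas phase, in electronic energy, between the separate, relaxed molecules of the two sides. In electronic energy in the gas phase, the change from B3LYP-D3(BJ)/def2-SVP to ωB97X-D/def2-SVP//B3LYP-D3(BJ)/def2-SVP raises the barrier, counted from the separated molecules, by 6.3 kcal/mol. Outside that comparison, for steps of this kind the more reliable ωB97M-V/def2-TZVP puts the reaction energy about 12 kcal/mol higher than M06-2X/6-311+G(d,p) does, which would make it about -40 kcal/mol for this step. ωB97M-V/def2-TZVP also gives this step a barrier of 15.8 kcal/mol.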